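What did the forecaster have to go on? It had the drawn reaction `C[C@@H]([OH:6])[CH2:2][CH2:3][OH:5]>>C[C@H]1[O:6][C@@H:2]1[CH3:3].[OH2:5]`, the list of bonds that change, and the method to be used. It had no geometry, no energy and no bond order from any calculation.

What do the drawings themselves say? The reactant `C[C@@H]([OH:6])[CH2:2][CH2:3][OH:5]` carries two hydroxyl groups, one on the carbon next to C2 and one on C3. The products are the three-membered cyclic ether `C[C@H]1[O:6][C@@H:2]1[CH3:3]` and water, `[OH2:5]`. Between the two drawings C3-O5 breaks, O6-H6 breaks and C2-H2 breaks. In exchange O5-H6 forms, C3-H2 forms and O6-C2 forms. The reacting atoms make a ring of six at the transition state.

How high did the forecaster think the barrier would be? The forecaster reasoned that loosening the bond from C3 to its hydroxyl oxygen with no acid at hand would put cationic character on a primary carbon, which it judged very unfavourable. It expected the shift of H2 to hand that deficiency to C2, where O6 could capture it. The forecaster thought that passing H6 from O6 to O5 would help the leaving group somewhat. With neither catalyst nor solvent to steady any charge, it expected a very demanding climb.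

What did it expect of the geometry? The forecaster pictured the departure of water as largely complete at the saddle point. H2 should then bridge C2 and C3, roughly in the middle between them, and C2-H2 should be stretched accordingly. The forecaster reasoned that O6 would be assisting as a neighbouring group while its closure onto C2 remained the least developed change, and it expected a long O6-C2 distance. On position, the forecaster judged that this mix of advanced and undeveloped changes should count as central.

The energies at B97-D3/def2-mSVP are electronic energies with zero-point energy in the gas phase, each side as the set optimised it, the molecules of a side together as one complex: the energies and the saddle point come from the data set of Grambow, Pattanaik and Green, which checked that the motion of the imaginary mode fits the bonds that change and reports no path followed down from the saddle point. Ours, at B3LYP-D3(BJ)/def2-SVP on the set's geometries, are the bond orders (Wiberg, IAO basis), the IAO charges and any energy named at that level.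

How long is the bond that H2 leaves? The reactant has C2-H2 measuring 1.10 Å in the reactant, and the saddle point has C2-H2 measuring 1.30 Å at the transition state. On this bond, the forecast of 1.30 Å for C2-H2 was exactly right, which counts as a hit. To its new partner the optimised saddle point shows C3-H2 measuring 1.41 Å.

Where does O6 stand with respect to C2? The computed structure has O6-C2 measuring 2.11 Å, against O6-C2 measuring 1.45 Å in the products' complex. The blind forecast of 2.10 Å for O6-C2 at the transition state was 0.01 Å too short, which counts as a hit.

What of the water being made? At the saddle point one finds C3-O5 measuring 2.32 Å and O5-H6 measuring 1.04 Å.

How large are the energies? In the calculation the products lie at a 13.0 kcal/mol reaction energy. For the way back there is a reverse barrier above the products' complex that comes to 57.1 kcal/mol. The forward climb comes out as a 70.1 kcal/mol barrier above the reactant. Set against that number, the blind forecast of 80.0 kcal/mol for the barrier was 9.9 kcal/mol too high.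

How far has each bond come at the saddle point? For the leaving group and the proton: C3-O5 stands at 82% of its change in bond order at the transition state, O6-H6 stands at 79% of its change in bond order, and O5-H6 stands at 79% of its change in bond order. For the migrating hydrogen: C2-H2 stands at 50% of its change in bond order, and C3-H2 stands at 43% of its change in bond order. For the ring closure, O6-C2 stands at 26% of its change in bond order. On average the several forming and breaking bonds stand at 60% of their change in bond order. As to where that places the saddle point, the blind forecast that the transition state would be central holds: this is a central transition state.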